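`CC(C)(c1ncco1)[C:4]#[CH:3].C[S:7][OH:2]>>CC(C)(c1ncco1)[C:4](=[CH2:3])[S@:7](C)=[O:2]`

`CCC(C)(C)[C:4]#[CH:3].C[S:7][OH:2]>>CCC(C)(C)[C:4](=[CH2:3])[S@:7](C)=[O:2]`

Read from left to right, both reactions drawn here are of one class: each is a syn addition of a sulfenic acid to an alkyne over five centres, giving the vinyl sulfoxide.

The single change between the two structures is one group: the oxazol-2-yl member carries an oxazol-2-yl ring where the ethyl member carries an ethyl group. This ring has five atoms, with oxygen and nitrogen flanking the carbon through which it is attached. In both members the alkyne is terminal: C3 is the end carbon with its hydrogen, and C4 is the inner carbon, bonded to a quaternary carbon that bears two methyl groups and the changed group. The changed group stands on the carbon next to C4, and none of its atoms carries a label. The partner is the same in both: a sulfenic acid with a methyl group and O2 on S7, and H2 on O2. In both reactions two bonds form, C3-H2 and C4-S7, and one breaks, O2-H2. C3-C4 is a triple bond in the alkyne and a double bond in the product. Each product is a vinyl sulfoxide: C4 bears S7 and the quaternary carbon, C3 is a methylene carbon holding the former H2, and S7 bears its methyl group and O2, drawn doubly bonded to it.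

Every barrier below is an electronic energy at B3LYP-D3(BJ)/def2-SVP; the geometries come from the gas phase for both media; two barriers that lie 1.0 kcal/mol or less apart count as too close to call; a barrier means, for both members, the height above the separated molecules. In the gas phase the calculation gives 4.2 kcal/mol for the oxazol-2-yl member and 6.5 kcal/mol for the ethyl member; the gap is 2.3 kcal/mol, and the lower barrier is the oxazol-2-yl member's. In a conductor-like polarizable continuum model of toluene one finds a barrier of 6.2 kcal/mol for the oxazol-2-yl member and of 8.1 kcal/mol for the ethyl member, a gap of 1.9 kcal/mol with the oxazol-2-yl member as the lower. The barriers move by +2.0 kcal/mol for the oxazol-2-yl member and by +1.6 kcal/mol for the ethyl member between the gas phase and the conductor-like model of toluene; the gap between the two, counted as the ethyl member's barrier less the oxazol-2-yl member's, changes from +2.3 kcal/mol to +1.9 kcal/mol, by 0.4 kcal/mol. Taking the counted pairs of the class together, 212 pairs of 169 reactions, the median size of a barrier's move is 1.7 kcal/mol, that of a gap's move 0.2 kcal/mol; 0.4 kcal/mol or less holds for eight of ten gaps; of the 99 pairs whose gap is called in the gas phase, the order is kept in the conductor-like model of toluene by 94, turned round by none and too close to call for 5; the count holds this pair too. As for a further pair of this class, the gap in the gas phase stands for the gap in the conductor-like model of toluene, give or take 0.4 kcal/mol in eight cases of ten; a barrier by itself moves by 1.7 kcal/mol in the median, at least twice as far as a gap (0.2 kcal/mol); the 0.4 kcal/mol comes from the spread of the gaps' moves and holds nothing of the error of the continuum model. Worked on this pair: a move of 0.4 kcal/mol, within the 0.4 kcal/mol that eight of ten keep; and the order stands: the lower barrier is the oxazol-2-yl member's in the gas phase and in the conductor-like model of toluene.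

How often such an estimate holds was counted on some computed cases of the class; for further cases it may hold less often.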